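In `CC(C)(C)[CH2:5][C:8]Cl>>CC(C)(C)/[CH:5]=[CH:8]\Cl`, H5-C8 has to form and H5-C5 has to break. That is where I start.

As drawn, from left to right, this step is a 1,2-shift of hydrogen in a singlet carbene.

Now I read the atoms. C5 carries the tert-butyl group and two hydrogens, H5 among them. C8 carries chlorine and is otherwise bonded only to C5. In the product, C8 holds chlorine and the former H5, and C5 holds the tert-butyl group and one hydrogen. C5-C8 rises to a double bond. The job, then, is one hydrogen moving between two neighbouring carbons.

I write down what is open. How far does H5 stand from each carbon at the saddle point? How much has each bond changed there? Which carbon takes up electrons as the hydrogen travels? How high is the climb, and where does the step end?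

I take the distances now. H5 sits on C5 with an H5-C5 distance of 1.12 Å at the reactant end of the path. At the other end, the former H5 sits on C8 with an H5-C8 distance of 1.09 Å at the product end of the path. The saddle point shows lengths of 1.36 Å for H5-C8 and 1.29 Å for H5-C5 at the transition state. That structure has a single imaginary frequency of 1074i cm-1.

Distances give me geometry. I want bond orders as well, and I fix my terms: by bond order is meant the Wiberg bond order in the IAO basis, by charge the IAO charge, at B3LYP-D3(BJ)/def2-SVP. Around H5 I find a bond order of 0.41 for H5-C8 at the transition state and a bond order of 0.50 for H5-C5. The carbon-carbon link shows a bond order of 1.46 for C5-C8.

How much of the change is done? H5-C8 has covered 41% of the way to its product bond order, and H5-C5 has covered 44% of the way to its product bond order. The two forming and breaking bonds have made 42% of their change in bond order on average. I can now place the saddle point between the two ends: the transition state is central. Does anything stop on the way? I check the shape of the path, and the path runs in one stage.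

Now the electrons. Which carbon takes them up? For the carbene carbon I read C8 with a charge of -0.16 e at the reactant end of the path and C8 with a charge of -0.27 e at the transition state. For its neighbour I read C5 with a charge of -0.27 e at the reactant end of the path and C5 with a charge of -0.14 e at the transition state. The travelling hydrogen gives H5 with a charge of 0.18 e at the reactant end of the path and H5 with a charge of 0.24 e at the transition state.

That leaves the energies, and I need their terms: here the level is ωB97M-V/def2-TZVP//B3LYP-D3(BJ)/def2-SVP in the gas phase, energies are told in electronic energy and a barrier is measured from the reactant at its lowest located minimum, save where something else is named. How high is the climb? It comes out as a barrier of 7.8 kcal/mol at ωB97M-V/def2-TZVP//B3LYP-D3(BJ)/def2-SVP in the gas phase, in electronic energy, above the reactant at its lowest located minimum. Where does the step end? The drawn product comes with a reaction energy of -59.6 kcal/mol at ωB97M-V/def2-TZVP//B3LYP-D3(BJ)/def2-SVP in the gas phase, in electronic energy, between the reactant and the product, each at its lowest located minimum.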